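Begin with what the forecaster had in front of it: the structures, the bonds that change, the level and the medium. What could it not see? Any energy, any length, any bond order. You get the same drawing now, so read along: `C[CH2:6][CH2:8][NH2:4].[H]/[N:5]=[CH:2]/ON>>[NH:4]=[CH2:8].C[CH2:6][CH:2](ON)[NH2:5]`. Partner A is `C[CH2:6][CH2:8][NH2:4]`, which bears H4, N4, C6 and C8, and partner B is `[H]/[N:5]=[CH:2]/ON`, which bears C2 and N5.

Go through the labels with me. H4 sits on N4, N4 is joined to C8, and C8 is joined to C6, which carries a methyl group. In partner B, N5 is double-bonded to C2, and C2 carries the aminooxy group. Which bonds must change? C6-C2 and H4-N5 form, while C8-C6 and N4-H4 break. C8-N4 rises to a double bond, and C2-N5 drops to a single bond. Walk round the reacting atoms and you count a ring of six: H4, N4, C8, C6, C2, N5.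

What would somebody make of that drawing? The forecaster reasoned that this was a cyclic group transfer of the ene type, with a carbon-carbon sigma bond as the migrating bond. It judged that breaking an unactivated sigma bond in a cyclic array should be very costly. It thought that C6 would have to bond to C8 and to C2 at the same time through a diffuse carbon. The forecaster expected alkyl transfers through such a ring to be far worse than hydrogen transfers. It concluded that the barrier should carry that cost.

And the lengths? The forecaster expected C6-C2 to be long at the transition state, since that bond should still be far from its final length. It pictured the hydrogen transfer as a smaller motion and guessed a distance for H4-N5 to go with that. What about the look of the transition state? The forecaster reasoned that the two sides should be close to balanced in energy. It concluded that bond making and breaking should be roughly half advanced and that the transition state should sit in the centre.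

Now to the calculation. Energies are given in electronic energy at ωB97M-V/def2-TZVP//B3LYP-D3(BJ)/def2-SVP in the gas phase, unless something else is named, and a barrier is counted from the separated molecules. Set the two sides of the reaction against each other and you get a reaction energy of 6.7 kcal/mol in electronic energy between the separate, relaxed molecules of the two sides at ωB97M-V/def2-TZVP//B3LYP-D3(BJ)/def2-SVP in the gas phase. At this level, that is further uphill than the forecaster's guess of a near balance between the two sides. How high is the pass between them? The calculation puts in front of this step a barrier in electronic energy above the separated molecules at ωB97M-V/def2-TZVP//B3LYP-D3(BJ)/def2-SVP in the gas phase that comes to 88.6 kcal/mol. The blind forecast of 60.0 kcal/mol for the barrier in electronic energy above the separated molecules at ωB97M-V/def2-TZVP//B3LYP-D3(BJ)/def2-SVP in the gas phase came out 28.6 kcal/mol too low.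

Turn to the orbitals of the two partners. The calculation places the HOMO of partner A at -6.3 eV at B3LYP-D3(BJ)/def2-SVP and the LUMO of partner B at 0.3 eV at B3LYP-D3(BJ)/def2-SVP. The gap from the HOMO of partner A to the LUMO of partner B at B3LYP-D3(BJ)/def2-SVP, 6.5 eV, is smaller than the gap from the HOMO of partner B to the LUMO of partner A at B3LYP-D3(BJ)/def2-SVP, 8.9 eV. One definition before any charge: by bond order is meant the Wiberg bond order in the IAO basis, by charge the IAO charge, at B3LYP-D3(BJ)/def2-SVP. How much charge has crossed between the partners? Partner B has given up 0.05 e of charge at the transition state, and partner A has taken up 0.05 e of charge at the transition state. Now look at two atoms of the ring. The path has C6 with a charge of -0.24 e at the reactant end of the path, then C6 with a charge of -0.45 e at the transition state. It also has N4 with a charge of -0.56 e at the reactant end of the path, then N4 with a charge of -0.47 e at the transition state.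

Next, the new carbon-carbon bond, with its two marks on the path: C6-C2 at 1.53 Å at the product end of the path and C6-C2 at 2.39 Å at the transition state. The forecast of 2.20 Å for C6-C2 came out 0.19 Å too short. And the new bond to hydrogen? Its two marks are H4-N5 at 1.02 Å at the product end of the path and H4-N5 at 1.20 Å at the transition state. The forecast of 1.35 Å for H4-N5 came out 0.15 Å too long.

The two bonds that break start from C8-C6 at 1.54 Å at the reactant end of the path and N4-H4 at 1.02 Å. Next come C8-C6 at 2.34 Å at the transition state and N4-H4 at 1.37 Å.

How far has each bond come? The bond order of H4-N5 at the transition state, 0.53, is larger than that of C6-C2, 0.33, and the bond order of C8-C6 at the transition state, 0.35, and that of N4-H4, 0.38, are about the same. The two carbon-nitrogen bonds stand at a bond order of 1.59 for C8-N4 at the transition state and a bond order of 1.42 for C2-N5. Bond by bond, C6-C2 has made 34% of its change in bond order, and H4-N5 has made 59% of its change in bond order. Of the two that break, C8-C6 has made 65% of its change in bond order, and N4-H4 has made 61% of its change in bond order. The four forming and breaking bonds have made 54% of their change in bond order on average. The blind forecast that the transition state would be central holds: the transition state is central.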